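A: In `CCC[C@H:5](C)/[CH:6]=[CH:7]\[CH:3]=[CH2:2]>>CCC/[C:5](C)=[CH:6]/[CH:7]=[CH:3]\[CH3:2]`, which bonds change, and what barrier does the step have?

B: The bond to be made is H5-C2, and the bond to be broken is H5-C5. The step drawn here, read from left to right, is a [1,5]-sigmatropic hydrogen shift.

The reactant is an open-chain conjugated diene, and the reacting carbons run along its chain in the order C2, C3, C7, C6, C5. C2 is a methylene end: it bears two hydrogens and is doubly bonded to C3. C3 bears one hydrogen and is singly bonded to C7. C7 and C6 each bear one hydrogen and share the other double bond, and as drawn C3 and C5 stand cis across it. C5 is the saturated carbon at the far end of this chain. It bears H5, a methyl group and a propyl group, and its fourth neighbour is C6. These four substituents are all different, and C5 is a stereocentre as drawn.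

Beyond the two bonds to H5, four carbon-carbon bonds change their order. C5-C6 rises to a double bond. C7-C3 rises to a double bond. C6-C7 drops to a single bond. C3-C2 drops to a single bond.

The product is again an open-chain conjugated diene. New in it is a methyl group at C2, with the former H5 as its third hydrogen. C5 now bears no hydrogen and is no longer a stereocentre; it keeps its methyl and propyl groups on a double bond, with the propyl group drawn trans to C7. The new double bond C7-C3 is drawn with C6 and C2 cis across it.

Counted from the reactant at its lowest located minimum; in this class one molecule passes through the saddle point; all at B3LYP-D3(BJ)/def2-SVP in the gas phase, the geometries and harmonic frequencies too. Zero-point energy is what a molecule's vibrations keep at absolute zero; a barrier takes in its change from starting point to saddle point. A correction of -3.1 kcal/mol leads from 36.5 kcal/mol in electronic energy to 33.4 kcal/mol with zero-point energy. Four in five of 610 counted reactions of the class show a correction from -3.5 kcal/mol to -2.4 kcal/mol, median -3.0 kcal/mol. Taking 3.0 kcal/mol off the electronic barrier of each of these reactions gave the one with zero-point energy to within 0.6 kcal/mol in at least four cases in five: the margin to keep. Here: 33.5 kcal/mol with the median correction, 33.4 kcal/mol by the calculation: 0.1 kcal/mol apart, inside the margin.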